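I keep seeing several barriers quoted for one saddle point, so which number is the barrier of this step?

Good question, and we start from the molecules. Look at the step as drawn: `C1CC1[N+:7](=[CH2:1])[O-:8].C[C:5]#[C:3]c1cccc(Cl)c1>>C[C:5]1=[C:3](c2cccc(Cl)c2)[CH2:1][N:7](C2CC2)[O:8]1`. On the nitrone, the methylene end C1 is bonded to N7, which also holds O8 and a cyclopropyl group. On the alkyne, C3 carries a chlorophenyl ring and C5 carries a methyl group. Two bonds form, C1-C3 and O8-C5. C1-N7 drops to a single bond. C3-C5 is drawn triple on the left and double on the right. The ring that closes has five atoms.

As drawn, from left to right, this step is a 1,3-dipolar cycloaddition of a nitrone to an alkyne.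

Now the open questions. How high does the saddle point stand above the separated molecules? How far does that figure move when we change the kind of energy, and how far when we change the level?

Let us fix the convention first: unless something else is named, an energy here is an electronic energy at ωB97M-V/def2-TZVP on geometries from B3LYP-D3(BJ)/def2-SVP in the gas phase and a barrier is counted from the separated molecules. On that convention, this step has a barrier that comes to 13.8 kcal/mol above the separated molecules, in electronic energy at ωB97M-V/def2-TZVP//B3LYP-D3(BJ)/def2-SVP in the gas phase.

Now walk through the kinds of energy, starting from that bare electronic value. Zero-point energy comes in first, with a barrier that comes to 14.8 kcal/mol above the separated molecules, in electronic energy with zero-point energy at ωB97M-V/def2-TZVP//B3LYP-D3(BJ)/def2-SVP in the gas phase. Enthalpy is next, with a barrier that comes to 14.4 kcal/mol above the separated molecules, in enthalpy at ωB97M-V/def2-TZVP//B3LYP-D3(BJ)/def2-SVP in the gas phase. Free energy comes then, with a barrier that comes to 27.7 kcal/mol above the separated molecules, in free energy (harmonic, 1 atm) at ωB97M-V/def2-TZVP//B3LYP-D3(BJ)/def2-SVP in the gas phase. The treatment of the low modes follows, with a barrier that comes to 28.6 kcal/mol above the separated molecules, in free energy (low modes after Grimme, 1 atm) at ωB97M-V/def2-TZVP//B3LYP-D3(BJ)/def2-SVP in the gas phase.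

One choice remains, the standard state. The standard state of a free energy for dissolved molecules is the fixed concentration at which every species is taken to stand. With that reference, the step has a barrier that comes to 25.8 kcal/mol above the separated molecules, in free energy (harmonic, 1 M) at ωB97M-V/def2-TZVP//B3LYP-D3(BJ)/def2-SVP in the gas phase. Its companion for the other treatment of the low modes is a barrier that comes to 26.7 kcal/mol above the separated molecules, in free energy (low modes after Grimme, 1 M) at ωB97M-V/def2-TZVP//B3LYP-D3(BJ)/def2-SVP in the gas phase.

Now keep the geometries and change the level. One set of structures, the saddle point and the minima on both sides as optimised at B3LYP-D3(BJ)/def2-SVP, gives a barrier in electronic energy above the separated molecules in the gas phase of 9.8 kcal/mol at B3LYP-D3(BJ)/def2-SVP, 8.4 kcal/mol at PBE0-D3(BJ)/def2-SVP, 14.4 kcal/mol at ωB97X-D/6-311+G(d,p), 16.0 kcal/mol at ωB97X-D/def2-TZVP and 13.8 kcal/mol at ωB97M-V/def2-TZVP.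

Each of these values can also be read as a shift from the level that built the geometries. Take the first case: set against B3LYP-D3(BJ)/def2-SVP, PBE0-D3(BJ)/def2-SVP//B3LYP-D3(BJ)/def2-SVP lowers the barrier, counted from the separated molecules, by 1.4 kcal/mol; both barriers are in electronic energy in the gas phase. Next, set against B3LYP-D3(BJ)/def2-SVP, ωB97X-D/6-311+G(d,p)//B3LYP-D3(BJ)/def2-SVP raises the barrier, counted from the separated molecules, by 4.6 kcal/mol; both barriers are in electronic energy in the gas phase. Last, set against B3LYP-D3(BJ)/def2-SVP, ωB97X-D/def2-TZVP//B3LYP-D3(BJ)/def2-SVP raises the barrier, counted from the separated molecules, by 6.2 kcal/mol; both barriers are in electronic energy in the gas phase.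

That leaves the place where the step leads. The path shows a reaction energy of -40.9 kcal/mol between the minima at the two ends of the path, in electronic energy at ωB97M-V/def2-TZVP//B3LYP-D3(BJ)/def2-SVP in the gas phase. It also shows a reaction energy of -37.0 kcal/mol between the minima at the two ends of the path, in electronic energy at B3LYP-D3(BJ)/def2-SVP in the gas phase.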